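`[CH2:1]([c:9]1c(C)c[o:3][c:7]1-[c:6]1[c:8](c2cccc(CC)c2c[cH:2]1)O[CH3:5])OC`

The bond that moves is C6-C7, which joins a naphthalene ring system to a furan ring at the carbon beside its oxygen. The furan also carries a methyl group and a methoxymethyl arm, and the naphthalene carries an ethyl group on its other ring.

`[CH2:1]([c:9]1c(C)c[o:3][c:7]1-[c:6]1[c:8](c2cccc(CC)c2c[cH:2]1)O[CH3:5])OC`

The step is a turn around the bond between two aromatic rings, by way of the flat form. Of the four atoms beside the axis, C8 bears a methoxy group, C2 bears a hydrogen, C9 bears a methylene carbon and O3 is bare. Behind the coordinates and energies stands OrbMol v2, a neural network potential. In the flat form C8 lines up with O3, and C2 with C9. Only this passage was computed, not the one that brings C8 past C9.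

The forecaster began from the ring sizes, reasoning that a five-membered ring splays its substituents away from the bond and that crowding here was therefore milder than in a biphenyl with the same groups. The named passage seemed the easy one, as it paired each large partner with a small one, whereas the opposite flat form, pressing the methoxy group against the arm, was judged far higher. The cost of the named flat form was traced to two sources: the hydrogen on C2 bumping the methylene of the arm, and the repulsion between the lone pairs of O3 and the methoxy oxygen. Each was thought to be softened, the arm by swinging its ether oxygen out of the plane and the methoxy group by tilting, already pushed as it was by its neighbour across the ring junction, while conjugation regained between the rings offset part of the cost. The minimum was accordingly pictured as clearly twisted, a compromise between conjugation with the electron-rich furan and the clash with the arm. The barrier was forecast as modest, with relaxation of the arm and the methoxy group absorbing much of the strain. The ethyl group was dismissed as remote.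

The potential was fitted to ωB97M-V in def2-TZVPD. The geometry comes first. The angle between the two ring planes is about 45° in the first minimum, 5° at the transition state and about 70° in the second minimum. For the twist at the start the guess stood at 50°, about 5° too wide. The contacts complete the picture. At the saddle point, where C8 meets O3, H5···O3 is down to 2.54 Å. Where C2 passes C9, H2···H1 closes to 2.00 Å at the saddle point. The torsion angle C8-C6-C7-C9 is 175° at the saddle. C6-C7 stays at 1.47 Å throughout. The energies follow. Gas-phase electronic energy is meant, measured from the first minimum, except where stated. The calculation assigns this passage a barrier of 4.4 kcal/mol in electronic energy. The barrier is that of one starting conformer. On the barrier in electronic energy the forecaster offered 4.5 kcal/mol, which is 0.1 kcal/mol too high. Its thermal counterpart is a barrier of 5.3 kcal/mol in free energy at 298 K, Grimme's treatment of low modes. End minus start is 0.8 kcal/mol in electronic energy, too little to call one the lower. In free energy at 298 K the end lies at 0.2 kcal/mol against the start.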